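`C=CC[N+:5](=[CH2:8])[O-:3].O=[N+]([O-])[CH:4]=[CH2:9]`

Two bonds have to be made: C8-C4 forms and O3-C9 forms. They join `C=CC[N+:5](=[CH2:8])[O-:3]` to `O=[N+]([O-])[CH:4]=[CH2:9]`. C8 is the methylene carbon on N5, and O3 is the oxygen on the same nitrogen. C4 carries the nitro group, and C9 is the methylene end of the alkene. In the drawn structures C8-N5 drops to a single bond and C4-C9 drops to a single bond. The product is `C=CC[N:5]1[CH2:8][C@@H:4]([N+](=O)[O-])[CH2:9][O:3]1`.

What does the saddle point look like? The reacting atoms form a ring of five atoms there, and its shape is exo.

How high is the barrier, and how many correct values can that one saddle point carry? A convention is needed for the answer: the level is ωB97M-V/def2-TZVP//B3LYP-D3(BJ)/def2-SVP in the gas phase and the energies are given in electronic energy, unless something else is named; a barrier is counted from the separated molecules. Under that convention the step has a barrier of 4.7 kcal/mol in electronic energy above the separated molecules at ωB97M-V/def2-TZVP//B3LYP-D3(BJ)/def2-SVP in the gas phase.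

What happens once the nuclei are allowed their vibrations? Zero-point energy is the vibrational energy that a molecule keeps even in its ground vibrational state. With it included, the calculation finds a barrier of 6.6 kcal/mol in electronic energy with zero-point energy above the separated molecules at ωB97M-V/def2-TZVP//B3LYP-D3(BJ)/def2-SVP in the gas phase.

What does the thermal step to enthalpy do? The result is a barrier of 5.9 kcal/mol in enthalpy above the separated molecules at ωB97M-V/def2-TZVP//B3LYP-D3(BJ)/def2-SVP in the gas phase.

What becomes of the number as a free energy? Here the same saddle point stands at a barrier of 19.5 kcal/mol in free energy (harmonic, 1 atm) above the separated molecules at ωB97M-V/def2-TZVP//B3LYP-D3(BJ)/def2-SVP in the gas phase. On the geometry's own level, going from electronic energy to free energy (harmonic, 1 atm) at B3LYP-D3(BJ)/def2-SVP in the gas phase raises the barrier, counted from the separated molecules, by 14.8 kcal/mol.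

Does the handling of the low modes matter? Treated after Grimme, they give a barrier of 20.0 kcal/mol in free energy (low modes after Grimme, 1 atm) above the separated molecules at ωB97M-V/def2-TZVP//B3LYP-D3(BJ)/def2-SVP in the gas phase.

And the standard state? The harmonic value becomes a barrier of 17.6 kcal/mol in free energy (harmonic, 1 M) above the separated molecules at ωB97M-V/def2-TZVP//B3LYP-D3(BJ)/def2-SVP in the gas phase. Beside it, with the other treatment of the low modes, stands a barrier of 18.1 kcal/mol in free energy (low modes after Grimme, 1 M) above the separated molecules at ωB97M-V/def2-TZVP//B3LYP-D3(BJ)/def2-SVP in the gas phase.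

What do other levels of theory say on the same geometries? Set side by side, on the geometries optimised at B3LYP-D3(BJ)/def2-SVP, the saddle point's and those of the minima on both sides, the barrier in electronic energy above the separated molecules in the gas phase comes to -0.1 kcal/mol at B3LYP-D3(BJ)/def2-SVP, 4.7 kcal/mol at B3LYP-D3(BJ)/def2-TZVP, -1.9 kcal/mol at PBE0-D3(BJ)/def2-SVP, 6.7 kcal/mol at ωB97X-D/def2-TZVP and 4.7 kcal/mol at ωB97M-V/def2-TZVP.

How does each stand against the level of the geometry? With the basis set changed, going from B3LYP-D3(BJ)/def2-SVP to B3LYP-D3(BJ)/def2-TZVP//B3LYP-D3(BJ)/def2-SVP, in electronic energy in the gas phase, raises the barrier, counted from the separated molecules, by 4.8 kcal/mol. With the functional changed, going from B3LYP-D3(BJ)/def2-SVP to PBE0-D3(BJ)/def2-SVP//B3LYP-D3(BJ)/def2-SVP, in electronic energy in the gas phase, lowers the barrier, counted from the separated molecules, by 1.9 kcal/mol. With both changed, going from B3LYP-D3(BJ)/def2-SVP to ωB97X-D/def2-TZVP//B3LYP-D3(BJ)/def2-SVP, in electronic energy in the gas phase, raises the barrier, counted from the separated molecules, by 6.8 kcal/mol.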